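Which groups sit on or next to the reacting atoms? The reactant `COc1ccc([C:2]2=[CH:3][CH2:8][S:1][CH:9]=[CH:7]2)cc1` is a six-membered ring of five carbons and one sulfur. S1 links the methylene carbon C8 to C9, which bears one hydrogen. C8 is bonded to C3, also bearing one hydrogen, and C3 is bonded to C2. C2 carries the ring's one substituent, a para-methoxyphenyl group, and is bonded to C7, which bears one hydrogen and closes the ring through C9.

What is drawn as happening? The step reads `COc1ccc([C:2]2=[CH:3][CH2:8][S:1][CH:9]=[CH:7]2)cc1>>COc1ccc(/[C:2]([CH:3]=[CH2:8])=[CH:7]/[CH:9]=[S:1])cc1`.

The step drawn here, read from left to right, is a six-electron ring opening of a 2H-thiopyran, in which the bond from sulfur to the saturated ring carbon breaks, to an open-chain thiocarbonyl compound with a cis middle double bond.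

Which bonds change? S1-C8 breaks. C3-C2 drops to a single bond, and C7-C9 drops to a single bond. S1-C9 rises to a double bond, C8-C3 rises to a double bond, and C2-C7 rises to a double bond.

What is new in the product `COc1ccc(/[C:2]([CH:3]=[CH2:8])=[CH:7]/[CH:9]=[S:1])cc1`? S1 is now a terminal thiocarbonyl sulfur on C9, and C8 is a methylene end in a vinyl group on C2.

Gas phase, electronic energies, barriers from the reactant at its lowest located minimum; the geometries come from B3LYP-D3(BJ)/def2-SVP.

21.9 kcal/mol at B3LYP/def2-SVP, 21.8 kcal/mol at B3LYP-D3(BJ)/def2-SVP: this step's barrier moves by -0.1 kcal/mol between the two.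

The median move among 290 steps of its class computed alike is +0.1 kcal/mol; eight of ten of those steps lie between -0.1 kcal/mol and +0.5 kcal/mol: this step lies at the lower edge of that span.

Little comes from the class's median move, +0.1 kcal/mol, so look to the allowance; for a next step computed alike, put the B3LYP-D3(BJ)/def2-SVP barrier at the B3LYP/def2-SVP barrier plus the class's median, allowance 0.4 kcal/mol: in eight of ten cases or more a counted step stayed within the allowance.

Taken as it is, this step's barrier at B3LYP/def2-SVP misses the one at B3LYP-D3(BJ)/def2-SVP by 0.1 kcal/mol; with the median added the sum reads 22.0 kcal/mol and misses by 0.2 kcal/mol: within the allowance; for this one step adding the median widens the miss.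

This step belongs to the 290 steps counted. This step's barrier is better taken from ωB97M-V/def2-TZVP, which on the same geometries gives 30.1 kcal/mol.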